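How does this ether close its new rings, and how high is the barrier to that closure?

Let us read the structures together, slowly: `C1COC([C:8](COC/[CH:6]=[CH:3]/[CH:9]=[CH2:2])=[CH2:1])O1>>C1COC([C@@:8]23COC[C@@H:6]2[CH:3]=[CH:9][CH2:2][CH2:1]3)O1`. Start at C8 in the reactant. It is one carbon of a double bond, and its partner C1 is a methylene end. C8 carries two further groups. One is a dioxolane ring, attached through the ring carbon that stands between the two oxygens. The other is a link of three atoms, a methylene, an oxygen and another methylene, and that link ends at C6. Now walk on from C6. It is double-bonded to C3, C3 is singly bonded to C9, and C9 is double-bonded to C2, another methylene end. C3 and C9 carry hydrogen and nothing else. So the molecule holds a diene, the four carbons C2, C9, C3 and C6, and a separate double bond between C1 and C8, and the ether link ties the two together.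

Now turn to the product. C2 is bonded to C1, and C6 is bonded to C8, so two new bonds join the ends of the diene to the two carbons of the alkene. Count round C1, C2, C9, C3, C6 and C8: that is a six-membered ring of carbons, with its one double bond between C3 and C9. The ether link closes a second ring, five-membered, made of C6, C8, the two methylenes and the oxygen. C8 now has four carbon neighbours. The dioxolane ring comes through unchanged. This is an intramolecular Diels-Alder reaction, and both rings close in the same step.

Each number in a solvent rests on single points at the gas-phase geometries, in electronic energy at B3LYP-D3(BJ)/def2-SVP, and is set against the gas phase; the barrier is counted from the minimum at the reactant end of the path; up to 0.5 kcal/mol counts as about the same. The calculation finds a barrier of 15.6 kcal/mol in the gas phase for this step. In the conductor-like model acetonitrile raises the barrier by 0.5 kcal/mol and toluene raises it by 0.2 kcal/mol: both count as about the same as in the gas phase. In SMD acetonitrile raises the barrier by 0.5 kcal/mol and toluene leaves it unchanged to the tenth of a kcal/mol: both count as about the same as in the gas phase. For each solvent the two continuum models, the conductor-like one and SMD, give barriers within 0.5 kcal/mol of each other. Charges are IAO charges. The labelled atoms are the six carbons C1, C2, C3, C6, C8 and C9, the diene and the alkene as drawn: at them C2-C1 and C6-C8 form, C9-C3 rises to a double bond, and C2-C9, C3-C6 and C1-C8 each drop to a single bond. The labelled atoms bear about as much charge, whatever its sign, at the transition state as at the reactant end of the path. Take 100 steps computed alike whose labelled atoms bear about as much charge, signs aside, at the transition state: acetonitrile in the conductor-like model lowers the barrier in 48 of them, leaves it about the same in 35 and raises it in 17; this step is among the 35 with about the same barrier; in SMD acetonitrile leaves this step's barrier about the same.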